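Groups at the reacting atoms, straight off the drawing of `C/[N:7]=[C:6](C)/[CH:3]=[C:8](/C)[O:2][C:1](=O)CC#N>>C[N:7](/[C:6](C)=[CH:3]\[C:8](C)=[O:2])[C:1](=O)CC#N`: C1 is a carbonyl carbon that carries a cyanomethyl group and is bonded to O2, and N7 carries a methyl group and is double-bonded to C6. As drawn, from left to right, this step is a 1,5-shift of an acyl group from oxygen to nitrogen. The reactant `C/[N:7]=[C:6](C)/[CH:3]=[C:8](/C)[O:2][C:1](=O)CC#N` is an enol ester: O2 sits on C8, which bears a methyl group and is double-bonded to C3, a carbon with one hydrogen. C3 is bonded to C6, which bears a methyl group of its own as well as the imine nitrogen N7. N7 and O2 are the two ends of the chain N7, C6, C3, C8, O2. N7-C1 forms and O2-C1 breaks. N7-C6 drops to a single bond, C6-C3 rises to a double bond, C3-C8 drops to a single bond and C8-O2 rises to a double bond. In the product `C[C:8](=[O:2])/[CH:3]=[C:6](/C)[N:7](C)[C:1](=O)CC#N`, N7 is an amide nitrogen bearing the acyl group, and C8 is a ketone carbon. Electronic energies in the gas phase, barriers from the reactant at its lowest located minimum; both levels on geometries from B3LYP-D3(BJ)/def2-SVP. The barrier of this step: 2.5 kcal/mol at B3LYP-D3(BJ)/def2-SVP; 2.9 kcal/mol at B3LYP-D3(BJ)/def2-TZVP; the move, +0.4 kcal/mol. That move has a median of +2.0 kcal/mol in its class (146 steps computed alike) and runs from +0.8 kcal/mol to +2.7 kcal/mol in eight of ten: this step lies under the lower end of that span. Take the barrier at B3LYP-D3(BJ)/def2-SVP of a next step computed alike and add the median of its class; the barrier at B3LYP-D3(BJ)/def2-TZVP should lie within 1.2 kcal/mol of that: it held in eight of ten or more of these steps. Two distances for this step: 0.4 kcal/mol between its barriers at B3LYP-D3(BJ)/def2-SVP and at B3LYP-D3(BJ)/def2-TZVP as they stand, 1.6 kcal/mol once the median is added (4.5 kcal/mol): the latter is outside the allowance; here the barrier at B3LYP-D3(BJ)/def2-SVP taken as it is lies nearer than the sum. The 146 steps counted include this step.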